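Let us start with what the forecaster could see, and what it could not. It had the two drawn structures, the open chain `N#CC[C:3](/[CH:9]=[CH:5]\[CH:6]=[CH2:7])=[O:8]` and the ring `N#CC[C:3]1=[CH:9][CH:5]=[CH:6][CH2:7][O:8]1`, the list of bonds that change, and the method. It saw no energy, no length and no bond order from the calculation.

What do the drawings tell you by themselves? O8 is the carbonyl oxygen on C3, and C7 is the methylene end of the chain. The new bond C7-O8 forms, so a six-membered ring closes. Around it the double bonds move along. C3-O8 drops to a single bond, and C9-C3 rises to a double bond. C5-C9 drops to a single bond, and C6-C5 rises to a double bond. C7-C6 drops to a single bond. The cyanomethyl group on C3 stays as it is.

Now the forecast. The forecaster reasoned that the oxygen end and the methylene end should complement each other electronically, which should make the closure easier than that of an all-carbon chain. It thought that the cyanomethyl group would shift the barrier only marginally. The forecaster assumed that ring and open chain would lie close in energy, and it concluded that the barrier should be of middling height. For the new bond, the forecaster pictured the two ends as still well separated at the top of the path, so it expected a long contact there. The forecaster argued that the bond changes would be spread over the whole ring between two ends of like energy, so it expected a central transition state.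

Then you turn to the calculation, and you begin with geometry. How close have the two ends come at the saddle point? The optimised structure has a C7-O8 distance of 1.97 Å at the transition state, and the finished ring has a C7-O8 distance of 1.44 Å at the product end of the path. The blind forecast of 2.05 Å for C7-O8 at the transition state was 0.08 Å too long, which counts as a hit.

How high is the climb? One convention before the number: the level is M06-2X/def2-TZVP//B3LYP-D3(BJ)/def2-SVP in the gas phase and the energies are given in electronic energy, unless something else is named; a barrier is counted from the minimum at the reactant end of the path. For this ring closure the computed path has a barrier of 17.1 kcal/mol in electronic energy above the minimum at the reactant end of the path at M06-2X/def2-TZVP//B3LYP-D3(BJ)/def2-SVP in the gas phase. The blind forecast of 25.0 kcal/mol for the barrier in electronic energy above the minimum at the reactant end of the path at M06-2X/def2-TZVP//B3LYP-D3(BJ)/def2-SVP in the gas phase was 7.9 kcal/mol too high. Across the whole step you find a reaction energy of -10.1 kcal/mol in electronic energy between the minima at the two ends of the path at M06-2X/def2-TZVP//B3LYP-D3(BJ)/def2-SVP in the gas phase.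

Where along the path does the saddle point sit? A word on the measures you need for that: the charges are IAO charges and the bond orders are of Wiberg's kind, in the IAO basis, at B3LYP-D3(BJ)/def2-SVP. The new bond shows a C7-O8 bond order of 0.39 at the transition state, and C7-O8 has covered 38% of the way to its product bond order. In the carbon chain the calculation finds a C7-C6 bond order of 1.42, a C6-C5 bond order of 1.43 and a C5-C9 bond order of 1.40. At the carbonyl end stand a C9-C3 bond order of 1.31 and a C3-O8 bond order of 1.51. On the position, the blind forecast that the transition state would be central does not hold: the transition state is early.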